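The first reaction as drawn: `C#[C:12][C:8](=O)C(C)(C)O.[CH2:3]=[CH2:9]>>C#[C:12][CH2:3][CH2:9][C:8](=O)C(C)(C)O`. The second reaction as drawn: `[CH2:6]=[C:4]=[O:14].CN(O)[CH:1]=[CH2:13]>>CN(O)[CH2:1][CH2:13][O:14][C:4]#[CH:6]`. In free energy, where do the barriers of the first reaction, ethene entering an alkynyl ketone, and the second reaction, ketene adding to a vinyl hydroxylamine, lie against each other?

I take the drawings one at a time. I start with the ketone. Its carbonyl carbon is C8. On one side of C8 sits a terminal alkyne, attached through C12. On the other side sits a carbon with two methyl groups and a hydroxyl group, so that end is a tertiary alcohol. Beside the ketone stands ethene, with no substituent at all. Its carbons are C3 and C9.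

Now I read the changes. C9-C8 forms. C3-C12 forms. C8-C12 breaks. That makes two bonds formed and one broken. C9-C3 drops to a single bond. I commit to a plain reading: ethene has gone into the bond between the carbonyl carbon and the alkyne. The chain now runs from C12 through C3 and C9 to C8. At the transition state the reacting atoms form a ring of four atoms: C8, C12, C3 and C9. What is new at the end? Two methylene groups now stand between the alkyne and the carbonyl carbon. The triple bond, the carbonyl oxygen, the hydroxyl group and both methyl groups come through untouched. Every hydrogen stays on the atom that carried it at the start.

Next comes ketene. It is a chain of three heavy atoms: C6, C4 and O14. Double bonds run from C6 to C4 and from C4 to O14. C6 carries two hydrogens, and one of them is named H6. Beside ketene stands a vinyl group on nitrogen. That nitrogen also bears a methyl group and a hydroxyl group, so the molecule is a hydroxylamine. C1 is the vinyl carbon on nitrogen. C13 is the terminal methylene.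

Here the changes are of another sort. C1-H6 forms. C13-O14 forms. C6-H6 breaks. Again that makes two bonds formed and one broken. C1-C13 drops to a single bond. C4-O14 drops to a single bond. C6-C4 rises to a triple bond. So H6 has crossed from C6 to C1, and O14 has joined C13. At the transition state the reacting atoms form a ring of six atoms: H6, C6, C4, O14, C13 and C1. What is new at the end? O14 is now an ether oxygen. On one side it has a terminal alkyne. On the other side it has a two-carbon chain that leads to the nitrogen. C1 has become a methylene group. The nitrogen keeps its methyl and hydroxyl groups.

Now I set the drawings against each other. No drawn molecule holds a ring, at the start or at the end. Both products are open chains, and both carry a terminal alkyne. In the ketone that alkyne is there from the start. In the ketene reaction it appears at the end, built from the ketene carbons. Each reaction carries a hydroxyl group that takes no part. In each, a carbon-carbon double bond ends as a single bond. The ketone keeps its carbonyl group, while the ketene oxygen ends as an ether oxygen. The bonds that change in the ketone reaction all join carbon to carbon. Those in the ketene reaction also join carbon to oxygen and carbon to hydrogen. In the ketone reaction the bonds to hydrogen sit on the methyl groups, the alkyne end, the hydroxyl oxygen and ethene. In the ketene reaction they sit on ketene, the vinyl carbons, the methyl group and the hydroxyl oxygen.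

Laying the ketone and ethene beside ketene and the hydroxylamine, I note that in the second reaction a hydrogen is among the atoms whose bonds form or break, in the first reaction none is; both start from two molecules and end as one; the two are paired because their electronic barriers lie within 5.0 kcal/mol, their heavy atoms within three, they share no molecule and are not of one class.

Each barrier is counted from the separated molecules; all stand at ωB97M-V/def2-TZVP on geometries from B3LYP-D3(BJ)/def2-SVP in the gas phase. A frequency calculation at B3LYP-D3(BJ)/def2-SVP gives the zero-point and thermal terms; the temperature is 298.15 K.

From electronic energy to free energy, the first reaction's barrier in kcal/mol reads 57.3 (electronic energy), 58.1 (zero-point energy added), 57.1 (enthalpy), 69.9 (free energy, harmonic, 1 atm), 67.8 (free energy, low modes after Grimme, 1 M).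

From electronic energy to free energy, the second reaction's barrier in kcal/mol reads 56.7 (electronic energy), 55.9 (zero-point energy added), 55.1 (enthalpy), 67.1 (free energy, harmonic, 1 atm), 65.6 (free energy, low modes after Grimme, 1 M).

Moving the standard state from 1 atm to 1 M lowers both free-energy barriers by 1.9 kcal/mol at 298.15 K (RT ln 24.46): in each reaction two molecules become one saddle point. Apart from the standard state, the last step moves the first reaction's barrier by -0.2 and the second's by +0.4 kcal/mol: the low modes' treatment after Grimme.

The two barriers, within 1.0 kcal/mol of each other in electronic energy, lie 2.2 kcal/mol apart in free energy (low modes after Grimme, 1 M), the first reaction's the higher. Zero-point energy changes the first reaction's barrier less the second's by +1.6, the step to enthalpy by -0.2, the step to free energy by +0.8 and the last step by -0.6 kcal/mol: +1.6 kcal/mol in all, from +0.6 kcal/mol in electronic energy to +2.2 kcal/mol in free energy (low modes after Grimme, 1 M); a plus raises the first reaction's barrier against the second's. No other step moves the gap as far as zero-point energy does; that step leads in 57 of every 100 pairs of this kind (a hydrogen at the changing bonds in one reaction alone; both from two molecules to one) chosen as this one is, computed alike, in which one step leads at all; zero-point energy and the last step pull against each other. With zero-point energy the second reaction's barrier changes by -0.8 and the first reaction's by +0.8 kcal/mol: the lower step is the second reaction's.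

I look at C6-H6, which breaks in the second reaction: it sits on the terminal carbon of ketene, next to C4.

Counted off the drawings, the first reaction has twelve bonds to hydrogen at its start and the second nine. Above 2,500 cm-1 the first reaction has twelve modes in the two separate molecules and twelve at the saddle point, the second nine and eight; in both the first count equals the number of bonds to hydrogen atoms; in the second reaction one bond to hydrogen breaks, C6-H6, and one such mode is missing at the saddle point; in the first reaction none breaks and none is missing. The modes above 2,500 cm-1 move the first reaction's barrier by +0.3 and the second's by -4.4 kcal/mol: the second reaction's part is the lower; all other modes together move the first's by +0.5 and the second's by +3.6 kcal/mol. The zero-point step is the lower where a hydrogen is among the atoms whose bonds form or break, as in 67 of 100 pairs of this kind; here every pair of the kind is counted, whichever step leads, and only the two zero-point steps are compared. The modes above 2,500 cm-1 are the stretches of the bonds to hydrogen; in the second reaction the hydrogen whose bond breaks has no such stretch at the saddle point, and that stretch's zero-point energy comes off the barrier; the modes above 2,500 cm-1 put 4.7 kcal/mol between the two zero-point steps, and all other modes together close 3.1 kcal/mol of that gap again.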